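Look at what sits on the reacting atoms in `C[C:2]#[N+:9][S-:4].C1CC[C:3](=[O:7])C1>>C[C:2]1=[N:9][S:4][C:3]2(CCCC2)[O:7]1`. The step drawn here, read from left to right, is a 1,3-dipolar cycloaddition of a nitrile sulfide to a carbonyl group. In the nitrile sulfide `C[C:2]#[N+:9][S-:4]`, a methyl group sits on C2, and C2 is drawn with a triple bond to N9. N9 carries a formal positive charge and is bonded to S4, which carries a formal negative charge. The carbonyl partner is cyclopentanone, `C1CC[C:3](=[O:7])C1`: C3 is an atom of a five-membered carbocycle, has a ring methylene group on each side, and bears O7 through a double bond. Two bonds form: C2-O7 joins the carbon end of the nitrile sulfide to the carbonyl oxygen, and S4-C3 joins its sulfur end to the carbonyl carbon. O7-C3 drops to a single bond. In the product, `C[C:2]1=[N:9][S:4][C:3]2(CCCC2)[O:7]1`, C2-N9 is drawn as a double bond, and N9 and S4 are drawn neutral. The new five-membered ring runs through C2, N9, S4, C3 and O7, and C3 belongs to both this ring and the carbocycle. A barrier is counted from the separated molecules; the barriers told here are electronic energies, all at B3LYP-D3(BJ)/def2-SVP; a solvent model enters by single points alone, on the geometries optimised in the gas phase. From the gas phase to a conductor-like polarizable continuum model of toluene this step's barrier goes from 4.4 kcal/mol to 7.5 kcal/mol; the shift with the change of medium is +3.1 kcal/mol. With 52 steps of this class counted, the shifts centre on a median of +1.9 kcal/mol, with eight of ten inside +1.2 kcal/mol to +2.7 kcal/mol; this step is one of the counted; it lies above that span. When a further step of the class is taken up, the barrier in the gas phase plus 1.9 kcal/mol serves as the estimate of the one in the conductor-like model of toluene, the margin being 0.8 kcal/mol (so far does the span reach from its median); the margin takes up the spread of the shift: how near a continuum model comes to a real solvent is another matter. This step's barrier by the rule is 4.4 kcal/mol plus 1.9 kcal/mol, which is 6.3 kcal/mol; in the conductor-like model of toluene the calculation finds 7.5 kcal/mol; the gap, 1.2 kcal/mol, lies outside the margin; without the 1.9 kcal/mol of the rule the gap is 3.1 kcal/mol.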